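The bonds to be made and broken are read off the reaction as drawn, `C/[N:9]=[C:8](\c1cccc(Cl)c1)[N:4]=[N+:1]=[N-:5]>>C[n:9]1[c:8](-c2cccc(Cl)c2)[n:4][n:1][n:5]1`. The step drawn here, read from left to right, is an azide-tetrazole ring closure. One bond forms, N9-N5, and no bond between two labelled atoms is gone. The reactant is an open chain of five labelled atoms: a methyl group sits on N9, a carbon-nitrogen double bond joins N9 to C8, and C8 bears an azide group whose atoms run N4, N1, N5. Within that azide group, N1 carries a formal positive charge and the terminal N5 a formal negative charge. C8 also bears a phenyl ring with a chlorine atom at a meta position. As drawn, the methyl group stands on the same side of the N9-C8 double bond as that ring, and the azide group on the opposite side. The product is a tetrazole, a five-membered ring of one carbon atom and four nitrogen atoms, and it carries no formal charges. The new bond N9-N5 closes this ring by joining the two ends of the chain: N9 has three neighbours in the product, and N5 has two. With the ring written in localised bonds, N9-C8 and N4-N1 each drop to a single bond and C8-N4 rises to a double bond. Energies, geometries and harmonic frequencies alike come from B3LYP-D3(BJ)/def2-SVP, gas phase; throughout this class one molecule becomes another; both reaction energies are differences between the reactant and the product, each at its lowest located minimum, product side less reactant side. For this step the calculation gives a reaction energy of -18.0 kcal/mol in electronic energy and of -16.2 kcal/mol with zero-point energy: its correction is +1.8 kcal/mol. With the count of molecules unchanged no vibration is won from free motion or lost to it; each vibration holds zero-point energy even at absolute zero, and the correction comes from how stiff the vibrations are on either side. Across all classes, over 14,077 computed steps in which one molecule becomes another (none larger than 26 non-hydrogen atoms), the median correction is 0.0 kcal/mol, four in five from -0.9 kcal/mol to +1.8 kcal/mol; where no class is known, nothing is added to the electronic reaction energy; keep a margin of 1.8 kcal/mol. Within the class, over 401 counted steps, the correction has its median at +1.0 kcal/mol; +0.9 kcal/mol to +1.7 kcal/mol holds four of five; the step told here stands over that range. To estimate the reaction energy with zero-point energy of a further step of this class, add 1.0 kcal/mol to its electronic reaction energy and allow 0.7 kcal/mol (how far that range reaches from its median); neither margin says how accurate a reaction energy is at this level: each measures the spread of the correction. Worked on this step, the rule by the count of molecules keeps -18.0 kcal/mol; computed: -16.2 kcal/mol; 1.8 kcal/mol apart, inside the count's margin of 1.8 kcal/mol. With the class's median instead, -18.0 kcal/mol plus 1.0 kcal/mol makes -17.0 kcal/mol, 0.8 kcal/mol away from the computed -16.2 kcal/mol, outside the class's margin of 0.7 kcal/mol; here the class's rule comes nearer.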